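`C/[CH:5]=[C:4](/[OH:8])[C:2](=O)ON`

On C4 of the reaction `C/[CH:5]=[C:4](/[OH:8])[C:2](=O)ON>>[H]/[O+:8]=[C-:4]\[CH:5](C)[C:2](=O)ON` sit the hydroxyl oxygen O8 and the carbonyl carbon C2; its neighbour C5, joined to C4 by the double bond, carries a methyl group and one hydrogen. Sorted by what happens to the bonds, this step stands with steps that start from one molecule, from a public data set, recomputed alike, in which likewise a carbon-carbon bond forms, a carbon-carbon bond breaks, a carbon-oxygen single bond becomes a double bond and a carbon-carbon double bond becomes a single bond. The class takes in which changing bonds share an atom and leaves out all else in a structure; in size the members go up to 10 non-hydrogen atoms. The reactant is an enol, and C2 bears, beside its carbonyl oxygen, a second oxygen that is joined to an amino group. In this step the acyl group centred on C2 shifts from C4 to the neighbouring carbon C5: C2-C4 breaks and C2-C5 forms. C4-C5 drops to a single bond, and C4-O8 rises to a double bond. At the saddle point C2, C4 and C5 form a three-membered ring, and O8 lies outside it. In the product, C5 is a saturated carbon with four neighbours: its hydrogen, the methyl group, C2 and C4. C4 has two neighbours, C5 and O8, and bears a formal negative charge, while O8, with its hydrogen, bears a formal positive charge. Geometries from B3LYP-D3(BJ)/def2-SVP; on them electronic energies in the gas phase, barriers from the minimum at the reactant end of the path. At B3LYP-D3(BJ)/def2-SVP this step's barrier is 67.9 kcal/mol, at ωB97M-V/def2-TZVP 66.2 kcal/mol: a move by -1.7 kcal/mol. For that change the class's median is -2.7 kcal/mol over 73 steps computed alike; eight of ten lie between -4.4 kcal/mol and -0.3 kcal/mol; this step lies inside that span. The barrier at ωB97M-V/def2-TZVP of a next step computed alike is estimated by its barrier at B3LYP-D3(BJ)/def2-SVP with the class's median added, give or take 2.4 kcal/mol: it held in eight of ten or more of these steps. This step's own barriers, 67.9 kcal/mol at B3LYP-D3(BJ)/def2-SVP and 66.2 kcal/mol at ωB97M-V/def2-TZVP, differ by 1.7 kcal/mol; with the median added the sum reads 65.2 kcal/mol and misses by 1.0 kcal/mol: within the allowance. This step belongs to the 73 steps counted.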